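A: The forecaster could see the structures and the list of bonds that change. It could see no number of the calculation: no energy, no length, no bond order. The step as drawn is `C[C@]1([N+](=O)[O-])C[C@@H:7]2[N:1]=[N:8][C@@:3]1(C)[N:4]=[N:6]2>>C[C@]1([N+](=O)[O-])C[CH:7]=[N:1][N:8]=[C:3]1C.[N:6]#[N:4]`.

B: What kind of step is that?

A: As drawn, from left to right, this step is a retro-Diels-Alder loss of dinitrogen from the bicyclic adduct of an azine and an alkene.

B: Read the atoms off for me, before anyone reasons about them.

A: C3 and C7 are the two bridgeheads of a bicycle with three bridges of two atoms each. N1 and N8 make up one bridge, and N4 and N6 make up another. The third bridge is a methylene group next to C7 and a ring carbon next to C3, and that ring carbon bears a methyl group and the nitro group. C3 carries a methyl group of its own, and C7 carries a hydrogen.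

B: Which bonds have to change to reach the right-hand side?

A: C3-N4 and N6-C7 break, so the bridge of N4 and N6 leaves as dinitrogen, and N4-N6 rises to a triple bond. In the part that stays, C3-N8 and C7-N1 rise to double bonds, and N1-N8 drops to a single bond. The organic product `CC1=NN=CC[C@]1(C)[N+](=O)[O-]` is a six-membered ring. The nitro group and the methyl groups appear nowhere on the list of changing bonds.

B: What did the forecaster make of all that?

A: The forecaster reasoned that the driving force would be very large, since a triple bond would be created in free dinitrogen and the ring would gain conjugation. It concluded that the transition state would come early.

B: And the two breaking bonds? Their carbons differ.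

A: The forecaster reasoned that the bond at the substituted C3 should break more easily than the bond at the methine C7, since the alkyl substituent would better stabilise developing electron deficiency there. It expected C3-N4 to be the longer of the two at the transition state.

B: What about the height of the climb?

A: The forecaster argued that the bicyclic cage and the release of dinitrogen should keep the barrier down.

B: Then let us turn to the calculation. On what footing do its energies stand?

A: Unless something else is named, an energy here is an electronic energy at ωB97M-V/def2-TZVP on geometries from B3LYP-D3(BJ)/def2-SVP in the gas phase, and a barrier is counted from the reactant at its lowest located minimum.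

B: What does the whole step come to?

A: Between the two sides the calculation has a reaction energy of -38.4 kcal/mol in electronic energy between the separate, relaxed molecules of the two sides at ωB97M-V/def2-TZVP//B3LYP-D3(BJ)/def2-SVP in the gas phase.

B: How high is the climb on the way there?

A: The barrier in electronic energy above the reactant at its lowest located minimum in the gas phase, always with the saddle point and the minima on both sides as optimised at B3LYP-D3(BJ)/def2-SVP, comes to 8.8 kcal/mol at B3LYP-D3(BJ)/def2-SVP, 8.7 kcal/mol at B3LYP-D3(BJ)/6-31G(d), 7.4 kcal/mol at B3LYP-D3(BJ)/def2-TZVP, 10.4 kcal/mol at M06-2X/6-311+G(d,p) and 11.7 kcal/mol at ωB97M-V/def2-TZVP. The blind forecast of 16.0 kcal/mol for the barrier in electronic energy above the reactant at its lowest located minimum at ωB97M-V/def2-TZVP//B3LYP-D3(BJ)/def2-SVP in the gas phase came out 4.3 kcal/mol too high.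

B: Now the geometry, beginning with the bond at C3.

A: The optimised structures have C3-N4 at 1.49 Å at the reactant end of the path, and then C3-N4 at 1.83 Å at the transition state. The forecast of 2.15 Å for C3-N4 came out 0.32 Å too long.

B: And the bond at C7?

A: Its counterpart shows N6-C7 at 1.48 Å at the reactant end of the path, and then N6-C7 at 1.78 Å at the transition state. The forecast of 2.00 Å for N6-C7 came out 0.22 Å too long.

B: What kind of point is this saddle, and what moves in its mode?

A: The optimised structure carries a single imaginary frequency of 520i cm-1, and the path has a single stage. C3-N4 makes up 46% of the stretching of the two breaking bonds in the imaginary mode, and N6-C7 makes up 54% of the stretching of the two breaking bonds in the imaginary mode.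

B: What do the bond orders say about all the bonds on the list?

A: The bond orders are of Wiberg's kind, in the IAO basis and the charges are IAO charges, at B3LYP-D3(BJ)/def2-SVP. The departing pair of nitrogens shows an N4-N6 bond order of 2.34 at the transition state. In the ring the calculation has a C3-N8 bond order of 1.25, a C7-N1 bond order of 1.26 and an N1-N8 bond order of 1.55. The two breaking bonds show a C3-N4 bond order of 0.55 and an N6-C7 bond order of 0.59.

B: Is one of the two breaking bonds further on?

A: C3-N4 and N6-C7 are about equally far along at the transition state, with a synchronicity of 0.96 at the transition state.

B: How far has each of them come?

A: C3-N4 has covered 43% of the way to its product bond order at the transition state, and N6-C7 has covered 39% of the way to its product bond order. On average the two breaking bonds stand at 41% of their change in bond order.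

B: And the position of the saddle point along the path?

A: The blind forecast that the transition state would be early does not hold: the saddle point is central.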